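The forecaster pictured a shift of an alkyl carbon from a cationic nitrogen to the oxide oxygen beside it. The forecaster reasoned that the migrating carbon would bridge both atoms in a tight three-membered ring. What can be read off the drawing itself? The reactant is `[H]/N=C\[N+:8](N)([O-:6])[CH2:2]C` and the product is `[H]/N=C\[N:8](N)[O:6][CH2:2]C`. In the reactant N8 carries the formal positive charge and O6 the formal negative charge, and both formal charges are gone in the product. C2 is the methylene carbon of the ethyl group. C2-N8 breaks, C2-O6 forms, and C2, N8 and O6 make up the ring of three atoms.

What would decide the height of the barrier? The forecaster argued that a shift of this kind should be electronically disfavoured and should cost energy even with a stable product. The forecaster held that the charge-separated reactant would give way to a neutral product with a strong new bond to oxygen. It reasoned that the lone pair emerging on N8 could be delocalised into the neighbouring imine carbon and, mistakenly, into the amino group (which is a lone-pair donor, not a π acceptor), and that this should help the transition state as well as the product. The forecaster thought that lone-pair repulsion from the amino group would push the reactant up and trim the barrier. It reasoned that the ethyl carbon, as a plain primary centre, would offer no extra help. The forecaster weighed these against each other and guessed a barrier. Both partial bonds to C2 were expected to be stretched to like degrees, so the forecaster judged that the transition state would be central.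

How long are the two partial bonds? The calculation gives C2-O6 at 2.00 Å and C2-N8 at 1.94 Å at the transition state. How much bonding do those lengths hold? That question needs a definition: charges are IAO charges and bond orders are Wiberg bond orders in the IAO basis, at B3LYP-D3(BJ)/def2-SVP on the data set's geometries. The calculation gives a C2-O6 bond order of 0.34 at the transition state and a C2-N8 bond order of 0.40. On how far each has come: C2-O6 has made 32% of its change in bond order, and C2-N8 has made 56% of its change in bond order. For the pair, on average the two forming and breaking bonds stand at 44% of their change in bond order. Where does the charge sit in the ring? The calculation puts 0.10 e on N8, 0.00 e on C2 and -0.59 e on O6.

How high is the saddle point? A convention has to be fixed before any energy: energies are given in electronic energy at B3LYP-D3/TZVP in the gas phase, unless something else is named, and a barrier is counted from the reactant as the data set optimised it on its own. The energies are the RGD1 data set's own, at B3LYP-D3/TZVP; the set assigned the saddle point to this reaction with a trained classifier and reports no path followed from it at a DFT level; bond orders and charges are ours, at B3LYP-D3(BJ)/def2-SVP on the data set's geometries. The calculation gives a barrier of 53.5 kcal/mol in electronic energy at B3LYP-D3/TZVP in the gas phase (above the reactant as the data set optimised it on its own). What separates the two sides? The calculation gives a reaction energy of -15.8 kcal/mol in electronic energy at B3LYP-D3/TZVP in the gas phase (between the molecules of the two sides, each as the data set optimised it on its own). For the way back it gives a 69.3 kcal/mol reverse barrier in electronic energy at B3LYP-D3/TZVP in the gas phase (above the product as the data set optimised it on its own).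

Now the guesses, one at a time. On the forming bond: the blind forecast of 2.05 Å for C2-O6 at the transition state came out 0.05 Å too long, which counts as a hit. On the breaking bond: the forecast of 1.98 Å for C2-N8 came out 0.04 Å too long, which counts as a hit. On the position of the saddle point: the blind forecast that the transition state would be central holds: the transition state is central. On the energy: the blind forecast of 37.0 kcal/mol for the barrier in electronic energy at B3LYP-D3/TZVP in the gas phase (above the reactant as the data set optimised it on its own) came out 16.5 kcal/mol too low.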